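Let us begin with what our forecaster could see and what it could not. It has the structures, the list of bonds that change, the level, the medium and the questions; it has no number from the calculation. So we put the step on the board the same way: `CC(=O)C[c:5]1[n:2][n:9][n:7](C)[n:3]1>>CC(=O)C[C:5]#[N+:3][N-:7]C.[N:2]#[N:9]`. The step drawn here, read from left to right, is a loss of dinitrogen from a 2,5-disubstituted tetrazole to a nitrile imine.

Let us read the drawing. The five-membered ring holds C5 and four nitrogens, running N2, N9, N7, N3 and back to C5. A methyl group stands on N7, and C5 carries a methylene that leads on to a ketone carbonyl. Across the arrow, C5-N2 and N7-N9 break. N2 and N9 leave as dinitrogen, while C5, N3 and N7 stay linked as an open chain. In that chain C5 and N3 are drawn triply bonded, with a formal positive charge on N3 and a formal negative charge on N7.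

Now the forecaster's reasoning, step by step. The forecaster reasoned that the ring gives up a strong set of bonds and gains only the very stable dinitrogen molecule. It expected the remaining fragment to be a high-energy dipole, and it expected the electronic reaction energy to be clearly uphill. The transition state should therefore sit past the midpoint, and both breaking bonds should already be long. The forecaster judged that neither the methyl group nor the acetonyl group would lower the barrier much, and it concluded with a single figure for that barrier. The forecaster reasoned that the two scissions should be nearly simultaneous, since both lead to the same dinitrogen molecule. The forecaster expected C5-N2 to be slightly further on than N7-N9, since C5 must rehybridise to linear. It guessed a length for each bond, both well beyond their ring values.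

Now we turn to the calculation, and we take the geometry to begin with. We start from the ring, which has a C5-N2 distance of 1.36 Å at the reactant end of the path and an N7-N9 distance of 1.32 Å. Then comes the saddle point, which carries a single imaginary frequency of 434i cm-1. The optimised structure there has a C5-N2 distance of 1.81 Å at the transition state. The forecast of 2.10 Å for C5-N2 came out 0.29 Å too long. The nitrogen-nitrogen bond comes next on the board, with an N7-N9 distance of 2.15 Å, and the forecast of 1.95 Å for N7-N9 came out 0.20 Å too short. What does the motion across the saddle look like? C5-N2 makes up 83% of the stretching of the two breaking bonds in the imaginary mode, and N7-N9 makes up 17% of the stretching of the two breaking bonds in the imaginary mode. Along the path the bonds change in one stage.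

How far has each bond come at the saddle point? We need a scale for that. The charges are IAO charges and the bond orders are of Wiberg's kind, in the IAO basis, at B3LYP-D3(BJ)/def2-SVP. The two breaking bonds show a bond order of 0.52 for C5-N2 at the transition state and a bond order of 0.34 for N7-N9. The remaining bonds of the step come in with a bond order of 1.87 for C5-N3 and a bond order of 2.51 for N9-N2. On the scale from one end of the path to the other, C5-N2 stands at 62% of its change in bond order, and N7-N9 stands at 74% of its change in bond order. So the forecast that C5-N2 would be slightly further on does not hold: N7-N9 is ahead. For the charges we take one atom at both points, and the calculation has 0.15 e on N7 at the reactant end of the path beside -0.18 e on N7 at the transition state. The two breaking bonds have made 68% of their change in bond order on average. As to where the saddle point stands on the path, the blind forecast that the transition state would be late holds: this is a late transition state.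

That leaves the energies. The level is ωB97M-V/def2-TZVP//B3LYP-D3(BJ)/def2-SVP in the gas phase and the energies are given in electronic energy, unless something else is named; a barrier is counted from the minimum at the reactant end of the path. For the whole step we write down a 26.3 kcal/mol reaction energy in electronic energy between the minima at the two ends of the path at ωB97M-V/def2-TZVP//B3LYP-D3(BJ)/def2-SVP in the gas phase. And how high is the pass itself? In the calculation, the barrier in electronic energy above the minimum at the reactant end of the path in the gas phase, always with the saddle point and the minima on both sides as optimised at B3LYP-D3(BJ)/def2-SVP, comes to 44.2 kcal/mol at B3LYP-D3(BJ)/def2-SVP, 43.5 kcal/mol at B3LYP/6-31G(d), 40.9 kcal/mol at B3LYP-D3(BJ)/def2-TZVP, 52.0 kcal/mol at ωB97X-D/def2-TZVP and 51.5 kcal/mol at ωB97M-V/def2-TZVP. The blind forecast of 43.0 kcal/mol for the barrier in electronic energy above the minimum at the reactant end of the path at ωB97M-V/def2-TZVP//B3LYP-D3(BJ)/def2-SVP in the gas phase came out 8.5 kcal/mol too low.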